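The question is how high the barrier of the step below lies, what length its breaking bond reaches at the transition state, and where on the path that transition state stands. The forecaster could see the structures, the bonds that change, the level, the medium and the question; it could see no number of the calculation. The step as drawn is `c1ccc(C[C:1]2=[CH:2][CH2:8][S:5][CH:6]=[CH:3]2)cc1>>c1ccc(C/[C:1](=[CH:3]/[CH:6]=[S:5])[CH:2]=[CH2:8])cc1`. The step drawn here, read from left to right, is a six-electron ring opening of a 2H-thiopyran, in which the bond from sulfur to the saturated ring carbon breaks, to an open-chain thiocarbonyl compound with a cis middle double bond.

The structures come first. The reactant is a ring of six atoms with one sulfur. Going round it from sulfur, the atoms are S5, C6, C3, C1, C2 and C8. C8 is the saturated carbon, joined to S5 and to C2, and C1 bears the benzyl group. The double bonds of the ring are C2-C1 and C3-C6. On the way to the product S5-C8 breaks, S5-C6, C8-C2 and C1-C3 each rise to a double bond, and C2-C1 and C3-C6 each drop to a single bond.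

The forecaster reasoned that the step would trade a carbon-sulfur single bond for a carbon-sulfur double bond. It judged that such a thiocarbonyl would be a weak pi bond. It also thought that the open chain would lose the conjugation of the ring and gain only a poor double bond. The forecaster concluded that the step would be endothermic. It reasoned that an endothermic step of this kind would have a transition state shifted toward the product, so the saddle point should be late. The forecaster expected S5-C8 to be stretched past its normal length at the transition state. The forecaster argued that the barrier should lie above those of comparable oxygen ring openings. It reasoned that the product would be less favourable and that sulfur's longer bonds would weaken the cyclic overlap in the transition state.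

The answer now takes the calculation in turn: the length of the breaking bond, the state of all the bonds at the saddle point, and then the energies. The optimised structures show an S5-C8 distance of 1.84 Å at the reactant end of the path and an S5-C8 distance of 2.59 Å at the transition state. The forecast of 2.35 Å for S5-C8 is 0.24 Å shorter than the calculated value.

How far have the bonds come at the saddle point? By bond order is meant the Wiberg bond order in the IAO basis, by charge the IAO charge, at B3LYP-D3(BJ)/def2-SVP. At the sulfur end of the breaking bond the charge runs from 0.18 e on S5 at the reactant end of the path to -0.03 e on S5 at the transition state. At the carbon end it runs from -0.31 e on C8 at the reactant end of the path to -0.21 e on C8 at the transition state. The transition state has S5-C8 with a bond order of 0.31, S5-C6 with a bond order of 1.59 and C8-C2 with a bond order of 1.58. Beside them stand C1-C3 with a bond order of 1.43, C2-C1 with a bond order of 1.29 and C3-C6 with a bond order of 1.35. S5-C8 has made 74% of its change in bond order. Along the path the bonds change in one stage. On where the saddle point stands: the blind forecast that the transition state would be late holds: the saddle point is late.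

Now the energies. The level is PBE0-D3(BJ)/def2-SVP//B3LYP-D3(BJ)/def2-SVP in the gas phase, the energies are given in enthalpy and a barrier is counted from the reactant at its lowest located minimum, unless something else is named. For the step as a whole, the calculation has a 19.2 kcal/mol reaction energy between the reactant and the product, each at its lowest located minimum, in enthalpy at PBE0-D3(BJ)/def2-SVP//B3LYP-D3(BJ)/def2-SVP in the gas phase. How far does the medium move the barrier? Going from the gas phase to a conductor-like polarizable continuum model of acetonitrile at B3LYP-D3(BJ)/def2-SVP, in electronic energy, moves the barrier, counted from the reactant at its lowest located minimum, by 0.4 kcal/mol: the two values count as about the same. Going from the gas phase to a conductor-like polarizable continuum model of toluene at B3LYP-D3(BJ)/def2-SVP, in electronic energy, moves the barrier, counted from the reactant at its lowest located minimum, by 0.2 kcal/mol: the two values count as about the same. How high is the barrier itself? On the geometries optimised at B3LYP-D3(BJ)/def2-SVP, the saddle point's and those of the minima on both sides, the barrier in enthalpy above the reactant at its lowest located minimum in the gas phase comes to 23.2 kcal/mol at B3LYP-D3(BJ)/def2-SVP, 23.4 kcal/mol at B3LYP-D3(BJ)/def2-TZVP, 29.4 kcal/mol at ωB97X-D/def2-SVP, 30.1 kcal/mol at ωB97X-D/def2-TZVP and 27.7 kcal/mol at PBE0-D3(BJ)/def2-SVP. The blind forecast of 33.0 kcal/mol for the barrier in enthalpy above the reactant at its lowest located minimum at PBE0-D3(BJ)/def2-SVP//B3LYP-D3(BJ)/def2-SVP in the gas phase lies 5.3 kcal/mol over the calculated value.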